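`C[C@@H:7](C(F)(F)F)[CH2:2][N+:6](C)(C)[O-:4]`

The two reactants differ in one group: C7 carries a trifluoromethyl group in `C[C@H:7]([CH2:2][N+:6](C)(C)[O-:4])C(F)(F)F` and a methoxymethyl group in `COC[C@@H:7](C)[CH2:2][N+:6](C)(C)[O-:4]`. All the rest is shared. C7 also holds a methyl group and H7, and its neighbour C2 is bonded to N6, which bears two methyl groups, the oxygen O4 and a formal positive charge, with the formal negative charge on O4. For the trifluoromethyl member the whole reaction reads `C[C@@H:7](C(F)(F)F)[CH2:2][N+:6](C)(C)[O-:4]>>C[C:7](C(F)(F)F)=[CH2:2].C[N:6](C)[OH:4]`. In both members H7-O4 forms, H7-C7 breaks, C2-N6 breaks, and C7-C2 rises to a double bond. The varied group therefore stands directly on an atom that loses a bond.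

A careful reader needs three things before saying anything about this change. How high is the barrier in each member? What happens at the transition state to the bonds around C7? Where does the step end?

The barriers come first, and they need a stated footing: energies are given in electronic energy at ωB97M-V/def2-TZVP//B3LYP-D3(BJ)/def2-SVP in the gas phase, unless something else is named, and a barrier is counted from the reactant at its lowest located minimum. In the calculation, from the trifluoromethyl member to the methoxymethyl member the barrier in electronic energy above the reactant at its lowest located minimum at ωB97M-V/def2-TZVP//B3LYP-D3(BJ)/def2-SVP in the gas phase goes up by 5.3 kcal/mol, from 23.5 kcal/mol to 28.8 kcal/mol.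

A barrier is one number, and the saddle point holds several bonds. To compare those bonds, the terms need fixing: the charges are IAO charges and the bond orders are of Wiberg's kind, in the IAO basis, at B3LYP-D3(BJ)/def2-SVP. Where on the path does each saddle point stand? The transition state is central in both members.

The varied group stands on C7. The bond to ask about next is H7-C7, along with its partner H7-O4. How do these two compare in the trifluoromethyl member? At the transition state of the trifluoromethyl member, H7-C7 and H7-O4 are about equally far along. And where does C2-N6 stand beside them in the methoxymethyl member? H7-O4, H7-C7 and C2-N6 are about equally far along at the transition state of the methoxymethyl member. How evenly do the bonds change in each member? The synchronicity at the transition state of the trifluoromethyl member, 0.93, is smaller than that at the transition state of the methoxymethyl member, 0.99.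

What of the overall progress and the other reacting atoms? The two members are about the same in the mean share of their change in bond order that the three forming and breaking bonds have made, the charge on H7, the charge on C2 and the charge on O4, all at the transition state.

That leaves two atoms to check. What charge does C7, the carrier of the group, hold? The charge on C7 at the transition state of the trifluoromethyl member, -0.22 e, is more negative than that at the transition state of the methoxymethyl member, -0.16 e. And what of N6, the atom parting from C2? The charge on N6 at the transition state of the methoxymethyl member, 0.11 e, is more negative than that at the transition state of the trifluoromethyl member, 0.15 e.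

Now the end of the step. One side of the products is `C=C(C)C(F)(F)F` or `C=C(C)COC`, and the other is `CN(C)O` in both members. As computed, the reaction energy in electronic energy between the separate, relaxed molecules of the two sides at ωB97M-V/def2-TZVP//B3LYP-D3(BJ)/def2-SVP in the gas phase for the trifluoromethyl member, 7.6 kcal/mol, is higher than that for the methoxymethyl member, 6.1 kcal/mol.

One check remains: does the order of the two barriers hang on the method? As computed, the barrier in electronic energy above the reactant at its lowest located minimum at B3LYP-D3(BJ)/def2-SVP in the gas phase for the methoxymethyl member, 19.0 kcal/mol, is higher than that for the trifluoromethyl member, 15.8 kcal/mol.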